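Before any number, read what is drawn: `Brc1ccc([C:9]#[N+:7][CH2-:3])cc1.CN(C)[C:2]#[N:8]>>CN(C)[C:2]1=[N:8][CH2:3][N:7]=[C:9]1c1ccc(Br)cc1`. On the left, C9 carries the bromophenyl ring and is joined to N7, which bears the formal positive charge; N7 is joined in turn to C3, a methylene end with the formal negative charge. In the partner, C2 carries the dimethylamino group and N8 is the open end of the cyano group. Two bonds form, C9-C2 and C3-N8. C2-N8 and N7-C9 are each drawn triple on the left and double on the right. The drawn product holds a five-membered ring, with the bromophenyl ring and the dimethylamino group on neighbouring ring carbons. The step drawn here, read from left to right, is a 1,3-dipolar cycloaddition of a nitrile ylide to a cyano group.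

What has to be known? A drawing gives no height. How high does the saddle point stand, and above what? Does that height depend on the method that produced it? Does a surrounding medium change it? And where does the path end?

A height needs stated terms: the level is ωB97M-V/def2-TZVP//B3LYP-D3(BJ)/def2-SVP in the gas phase, the energies are given in electronic energy and a barrier is counted from the separated molecules, unless something else is named. For this saddle point the calculation finds a barrier of 9.9 kcal/mol above the separated molecules, in electronic energy at ωB97M-V/def2-TZVP//B3LYP-D3(BJ)/def2-SVP in the gas phase. Can one value be quoted alone? A sceptic asks next what the same structures give under other levels. With the saddle point and the minima on both sides kept as optimised at B3LYP-D3(BJ)/def2-SVP, the barrier in electronic energy above the separated molecules in the gas phase comes to 8.7 kcal/mol at B3LYP-D3(BJ)/def2-SVP, 10.6 kcal/mol at B3LYP-D3(BJ)/def2-TZVP, 8.4 kcal/mol at M06-2X/6-31G(d), 8.7 kcal/mol at PBE0-D3(BJ)/def2-TZVP and 9.9 kcal/mol at ωB97M-V/def2-TZVP.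

How far do the other values sit from the one at the level of the geometry? Three comparisons can be drawn. For the first, going from B3LYP-D3(BJ)/def2-SVP to B3LYP-D3(BJ)/def2-TZVP//B3LYP-D3(BJ)/def2-SVP, in electronic energy in the gas phase, raises the barrier, counted from the separated molecules, by 1.9 kcal/mol. For the second, going from B3LYP-D3(BJ)/def2-SVP to M06-2X/6-31G(d)//B3LYP-D3(BJ)/def2-SVP, in electronic energy in the gas phase, moves the barrier, counted from the separated molecules, by 0.3 kcal/mol: the two values count as about the same. For the third, going from B3LYP-D3(BJ)/def2-SVP to PBE0-D3(BJ)/def2-TZVP//B3LYP-D3(BJ)/def2-SVP, in electronic energy in the gas phase, moves the barrier, counted from the separated molecules, by 0.0 kcal/mol: the two values count as about the same.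

One question about the height is still open, since everything so far stands without any surroundings. What does a surrounding continuum do to the barrier? Two solvents, with two continuum models for each, give four answers. To begin, the barrier, counted from the separated molecules, rises by 4.4 kcal/mol on the way from the gas phase into a conductor-like polarizable continuum model of acetonitrile, at B3LYP-D3(BJ)/def2-SVP, in electronic energy. Beside it, the barrier, counted from the separated molecules, rises by 5.8 kcal/mol on the way from the gas phase into the SMD (solvation model based on density) continuum model of acetonitrile, at B3LYP-D3(BJ)/def2-SVP, in electronic energy. Turning to the second solvent, the barrier, counted from the separated molecules, rises by 2.4 kcal/mol on the way from the gas phase into a conductor-like polarizable continuum model of toluene, at B3LYP-D3(BJ)/def2-SVP, in electronic energy. And beside that, the barrier, counted from the separated molecules, rises by 4.4 kcal/mol on the way from the gas phase into the SMD (solvation model based on density) continuum model of toluene, at B3LYP-D3(BJ)/def2-SVP, in electronic energy.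

That leaves the end of the path, once the ring has closed. The step shows a reaction energy that comes to -57.3 kcal/mol between the minima at the two ends of the path, in electronic energy at B3LYP-D3(BJ)/def2-SVP in the gas phase. The same step shows a reaction energy that comes to -63.2 kcal/mol between the minima at the two ends of the path, in electronic energy at ωB97M-V/def2-TZVP//B3LYP-D3(BJ)/def2-SVP in the gas phase.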